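`C[C:7](=O)[C:6](=[O:2])[NH2:3]`

Bonds to make and break, C7-O2 and C7-C6, as drawn: `C[C:7](=O)[C:6](=[O:2])[NH2:3]>>C[C:7](=O)[O+:2]=[C-:6][NH2:3]`. In this step, as in every member of its class, a carbon-oxygen bond forms and a carbon-carbon bond breaks; the members are steps that start from one molecule, all from two public data sets and recomputed here. The sorting looks at the changing bonds and at which of them share an atom, at nothing beyond in the molecule; the members hold up to 9 non-hydrogen atoms.

The reactant is one open-chain molecule with two carbonyl carbons bonded to each other. C7 is the ketone carbon, carrying a methyl group and its own oxo oxygen. C6 is the carbon of a primary amide, carrying the carbonyl oxygen O2 and the amino nitrogen N3 with its two hydrogens. C7-C6 is the single bond between the two carbonyl carbons, and it breaks. O2, bonded to C6 alone in the reactant, picks up C7 as a second neighbour through the new bond C7-O2. At the saddle point C7, C6 and O2 make up a three-membered ring, with N3 outside it. The product carries the acetyl unit on O2, which now bears a formal positive charge between C7 and C6. C6 has no carbon neighbour left: it bears O2 and N3 alone, no hydrogen, and a formal negative charge. C7 now bears the methyl group, its oxo oxygen and O2.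

Counted from the minimum at the reactant end of the path: electronic energies, gas phase, geometries from B3LYP-D3(BJ)/def2-SVP throughout. This step's barrier reads 57.3 kcal/mol at M06-2X/def2-TZVP and 57.2 kcal/mol at ωB97M-V/def2-TZVP, a move by -0.1 kcal/mol. Eight of ten of the 46 steps of its class computed alike show a move between -3.0 kcal/mol and +0.3 kcal/mol, with a median of -0.8 kcal/mol: this step lies inside that span. A median move of -0.8 kcal/mol is less than the scatter around it: the allowance counts for more than the median; what carries over to a next step computed alike is the barrier at M06-2X/def2-TZVP plus the class's median, with an allowance of 2.2 kcal/mol, as an estimate of the barrier at ωB97M-V/def2-TZVP: it held in eight of ten or more of these steps. This step's own barriers, 57.3 kcal/mol at M06-2X/def2-TZVP and 57.2 kcal/mol at ωB97M-V/def2-TZVP, differ by 0.1 kcal/mol; adding the median gives 56.5 kcal/mol and leaves 0.7 kcal/mol: within the allowance; on this step the median added makes the miss larger, not smaller. The 46 steps counted include this step.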